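`C/[N+:2]([CH2-:6])=[CH:8]/c1ccc(F)cc1.O=C[CH:3]=[CH2:5]>>C[N:2]1[CH2:6][C@H:3](C=O)[CH2:5][C@@H:8]1c1ccc(F)cc1`

`C/[N+:2]([CH2-:6])=[CH:8]/c1ccc(F)cc1.C[CH:3]=[CH2:5]>>C[N:2]1[CH2:6][C@H:3](C)[CH2:5][C@@H:8]1c1ccc(F)cc1`

The pair shown is made of two reactions of a single class: each time, from left to right as drawn, a 1,3-dipolar cycloaddition of an azomethine ylide to an alkene.

The single change between the two structures is the group on C3: the formyl member carries a formyl group there, the methyl member a methyl group. On the left-hand side of each reaction stand two separate molecules. One is the azomethine ylide, with a positive charge on N2, a negative charge on C6, and a double bond from N2 to C8, the carbon that bears the fluorophenyl ring. The other is the alkene, with its double bond between C3 and C5; C5 is a plain methylene end, and C3 bears the group that differs. On the right-hand side of each reaction stands one molecule, with a five-membered ring made of N2, C6, C3, C5 and C8 and no formal charges. It has two bonds that the left-hand side lacks: C8-C5 and C6-C3. C8-N2 drops to a single bond, and C5-C3 drops to a single bond. The group that differs sits directly on an atom whose bonds change. On the left-hand side, its atom C3 is one end of the double bond C5-C3. On the right-hand side, C3 is a ring carbon that holds the new bond C6-C3.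

Which member has the lower, that is the more negative, reaction energy is said only for differences above 1.0 kcal/mol; both reaction energies are defined alike: the difference between the separate, relaxed molecules of the two sides, with the left-hand side subtracted; what is compared throughout is the electronic reaction energy in the gas phase; structures are not part of the comparison: reactants and products are those optimised at B3LYP-D3(BJ)/def2-SVP for both levels. The reaction energies at B3LYP-D3(BJ)/def2-SVP are -64.1 kcal/mol (the formyl member) and -64.6 kcal/mol (the methyl member); the two differ by 0.5 kcal/mol: too close to call. The formyl member's reaction energy at B3LYP-D3(BJ)/def2-TZVP amounts to -56.1 kcal/mol, the methyl member's to -57.5 kcal/mol; the two differ by 1.4 kcal/mol, with the methyl member the lower. The difference, the methyl member's reaction energy less the formyl member's, is what a formal exchange would cost or give: the methyl member's reaction forwards together with the formyl member's backwards. The formyl member's reaction energy shifts by +8.0 kcal/mol between B3LYP-D3(BJ)/def2-SVP and B3LYP-D3(BJ)/def2-TZVP; the methyl member's shifts by +7.1 kcal/mol; with its sign, the difference is -0.5 kcal/mol before and -1.4 kcal/mol after the change, 0.9 kcal/mol apart. The count for this class covers 381 pairs built from 354 reactions: the median shift of a reaction energy is 6.7 kcal/mol in size, the median change of a difference 0.5 kcal/mol; eight in ten differences change by 1.1 kcal/mol or less; ranking is possible at B3LYP-D3(BJ)/def2-SVP for 298 pairs: at B3LYP-D3(BJ)/def2-TZVP the ranking comes out the same in 260, opposite in none, too close to call in 38; the pairs counted for the class include this pair. Looking ahead to the next pair of this class, the difference at B3LYP-D3(BJ)/def2-TZVP can be put equal to the one at B3LYP-D3(BJ)/def2-SVP, a rule that is off by 1.1 kcal/mol or less eight times out of ten; the ranking is kept in 260 of 298 ranked pairs; a difference changes by 0.5 kcal/mol in the median, a reaction energy on its own shifts by 6.7 kcal/mol: at least twice as much; whether either level is right in itself, these counts do not say. Carried over unchanged, this pair's difference would be off by 0.9 kcal/mol, within the 1.1 kcal/mol allowed; no ranking can be given at B3LYP-D3(BJ)/def2-SVP; at B3LYP-D3(BJ)/def2-TZVP the methyl member is the lower.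

How often such an estimate holds was counted on some computed cases of the class; for further cases it may hold less often.

B3LYP-D3(BJ)/def2-TZVP puts the reaction energies too high: on the same geometries ωB97M-V/def2-TZVP gives -71.8 kcal/mol for the formyl member and -72.2 kcal/mol for the methyl member. By those values the two reaction energies are too close to rank.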